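Here is the drawing I work from: `c1c2oc([nH]c2c(C(=O)N(c2[c:1]sc(C)n2)C[CH:4]=[CH2:2])cc1)=O>>C1[C@H:4]([CH2:2])[c:1]2c(N1C(c1cccc3oc(=O)[nH]c13)=O)nc(C)s2`. I read the groups first. C1 is a ring carbon next to sulfur, and it bears the radical. Its neighbour in the ring carries an amide nitrogen. That nitrogen holds an aroyl group and an allyl group. In the allyl group, C4 is the inner alkene carbon and C2 the terminal one. A methyl group sits on the ring carbon between sulfur and nitrogen.

Now I commit to the bonds. C4-C1 forms. C2-C4 becomes single. In the product, C2 is the radical carbon.

The reaction is a five-membered ring closure by an aryl radical onto an allyl group.

What should I expect from these structures? The forecaster reasoned that the tether should hold the alkene close to the radical. It reasoned that this should make the closure easy. The forecaster expected two features to raise the barrier. One would be the fusion of the new ring onto the sulfur-bearing ring, which should cost energy. The other would be the amide nitrogen with its aroyl group, which should restrict how the allyl arm can fold. The forecaster expected an early transition state, so the forming bond should remain long. It also thought the fused geometry might shorten that bond slightly.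

I turn to the geometry and take the reactant first. The computation returns C2-C4 measuring 1.32 Å at the reactant end of the path.

Next I look at the saddle point. The computed structure shows C4-C1 measuring 2.30 Å in the transition state and C2-C4 measuring 1.35 Å at the transition state. The forecast of 2.27 Å for C4-C1 ended up 0.03 Å too short.

I finish the geometry with the other side of the step. There I find C4-C1 measuring 1.50 Å at the end of the path, along with C2-C4 of length 1.48 Å at the path's product end.

Energies come next, and I fix their meaning once: barriers count from the reactant-side minimum, as gas-phase electronic energy. Both geometries and energies stem from OrbMol v2, a neural network potential.

How high is the climb? The calculation puts it at a barrier of 2.0 kcal/mol. The blind guess of 8.0 kcal/mol for the barrier came out 6.0 kcal/mol too high. The barrier comes from one starting conformer.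

One question remains for me: what does the whole step deliver? I write down a reaction energy that comes to -33.8 kcal/mol between the two end minima. The potential imitates ωB97M-V in def2-TZVPD.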